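Study notes on this step: `CO[C:9](=[CH2:7])/[CH:1]=[C:3](/Cl)[CH3:4]>>CO/[C:9]([CH3:7])=[CH:1]/[C:3](Cl)=[CH2:4]`.

The forecaster's first thought on seeing these structures was that the two sides should be close in energy. The forecaster reasoned that each side would carry one terminal methylene and one trisubstituted alkene.

As drawn, from left to right, this step is a [1,5]-sigmatropic hydrogen shift.

I want the drawing straight before going on. On the left, C4 is a methyl carbon bonded to C3, and C3 also bears the chlorine. C3 is double-bonded to C1, C1 is joined to C9, C9 bears the methoxy group, and C9 is double-bonded to the methylene carbon C7. On the right, the former H4 is bonded to C7 and C4 is the methylene end. Walking along the chain gives C4, C3, C1, C9, C7, so the hydrogen ends up at the opposite end of the chain from where it started. H4-C4 breaks and H4-C7 forms. C3-C1 drops to a single bond, and C9-C7 drops to a single bond. C4-C3 rises to a double bond, and C1-C9 rises to a double bond. The methoxy group stays on C9 and the chlorine stays on C3 from one side to the other.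

Back to the forecast. The forecaster reasoned that bond breaking and bond forming would happen at once. It argued that carbon at both ends would make the transition state nearly symmetric. The hydrogen should then lie roughly midway between C4 and C7, with each bond to it stretched beyond a normal carbon-hydrogen length.

And the substituents? The forecaster judged the methoxy group on C9 to be a donor that would raise electron density at C7 and help the arriving hydrogen. It assumed that the chlorine on C3 would be mildly withdrawing and would make the methyl hydrogens on C4 somewhat more acidic. Both effects should work in the same direction and should trim the barrier a little below that of an unsubstituted diene. The forecaster thought that a hydrogen migrating around a cyclic array would still demand geometric reorganization. It judged that the trim would count for less than that demand.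

The forecaster concluded that near thermoneutrality and an intrinsically symmetric mechanism would put the transition state in the centre of the path. The breaking bond to C4 and the forming bond to C7 should be almost equal, and it expected the breaking one to be marginally shorter.

Now the calculation, energies first. Energies are given in free energy (harmonic, 1 atm) at B3LYP-D3(BJ)/def2-TZVP//B3LYP-D3(BJ)/def2-SVP in the gas phase and a barrier is counted from the reactant at its lowest located minimum, unless something else is named. The two ends of the step are separated by a reaction energy of 0.5 kcal/mol in free energy (harmonic, 1 atm) between the reactant and the product, each at its lowest located minimum at B3LYP-D3(BJ)/def2-TZVP//B3LYP-D3(BJ)/def2-SVP in the gas phase.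

How high is the climb between them? It comes out as a 35.1 kcal/mol barrier in free energy (harmonic, 1 atm) above the reactant at its lowest located minimum at B3LYP-D3(BJ)/def2-TZVP//B3LYP-D3(BJ)/def2-SVP in the gas phase. The blind forecast of 36.0 kcal/mol for the barrier in free energy (harmonic, 1 atm) above the reactant at its lowest located minimum at B3LYP-D3(BJ)/def2-TZVP//B3LYP-D3(BJ)/def2-SVP in the gas phase lies 0.9 kcal/mol over the calculated value and counts as a hit.

Next, what the bonds are doing at the top of the path. Bond orders are Wiberg bond orders in the IAO basis and charges are IAO charges, at B3LYP-D3(BJ)/def2-SVP. The bonds to the migrating hydrogen come out as H4-C4 with a bond order of 0.47 at the transition state and H4-C7 with a bond order of 0.45. Down the chain come C4-C3 with a bond order of 1.35 and C1-C9 with a bond order of 1.35. The chain also holds C3-C1 with a bond order of 1.45 and C9-C7 with a bond order of 1.33.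

How far have the bonds to H4 come? H4-C4 stands at 51% of its change in bond order, and H4-C7 stands at 47% of its change in bond order. The two forming and breaking bonds have made 49% of their change in bond order on average. The blind forecast that the transition state would be central holds: the saddle point is central. At the transition state, H4-C4 and H4-C7 are about equally far along. Along the path H4-C4 and H4-C7 change together, and along the path the bonds change in one stage.

That leaves the distances, taken one bond at a time. The breaking bond begins with an H4-C4 distance of 1.10 Å at the reactant end of the path, and the optimised saddle point has an H4-C4 distance of 1.42 Å at the transition state. The forecast of 1.42 Å for H4-C4 is exactly the calculated value and counts as a hit. For the forming bond, the path ends with an H4-C7 distance of 1.10 Å at the product end of the path, and the saddle point has an H4-C7 distance of 1.45 Å at the transition state. The forecast of 1.44 Å for H4-C7 is 0.01 Å shorter than the calculated value and counts as a hit.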